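`Clc1cccc([N+:5]#[C-:11])c1.C[c:10]1[n:3][n:6][c:2](C)[n:4][n:9]1`

We have two bonds to make, C11-C10 and C11-C2, in this reaction: `Clc1cccc([N+:5]#[C-:11])c1.C[c:10]1[n:3][n:6][c:2](C)[n:4][n:9]1>>C[C@:10]12/[C:11](=[N:5]\c3cccc(Cl)c3)[C@:2](C)([N:6]=[N:3]1)[N:4]=[N:9]2`. Both new bonds end on C11, the terminal carbon of the isocyanide, and they reach the two ring carbons that carry the methyl groups, C10 and C2. No bond on the drawing is lost altogether. Around the ring, C10-N9 drops to a single bond, and so do C10-N3, N4-C2 and C2-N6. N9-N4 rises to a double bond, and so does N6-N3. C11-N5 is drawn triple on the left and double on the right, where its nitrogen still bears the chlorinated benzene ring. On the right, C10 and C2 are joined through C11, through N6-N3 and through N9-N4.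

As drawn, from left to right, this step is a [4+1] cycloaddition of an isocyanide to a 1,2,4,5-tetrazine.

Now we take these structures to the calculation. The saddle point and the minima on both sides were optimised at B3LYP-D3(BJ)/def2-SVP in the gas phase, and every other level on our board is a single point on those geometries. How high is the barrier, what is the reaction energy, and how far do those two numbers differ from one level to the next?

Energies are given in electronic energy at B3LYP-D3(BJ)/def2-SVP in the gas phase, unless something else is named, and a barrier is counted from the separated molecules. The first number on the board is a barrier of 13.8 kcal/mol in electronic energy above the separated molecules at B3LYP-D3(BJ)/def2-SVP in the gas phase. For the two ends of the step we write down a reaction energy of -8.3 kcal/mol in electronic energy between the separate, relaxed molecules of the two sides at B3LYP-D3(BJ)/def2-SVP in the gas phase.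

Now we change the basis set and leave the rest of the level as it is. The first of these two levels brings a barrier of 13.0 kcal/mol in electronic energy above the separated molecules at B3LYP-D3(BJ)/6-31G(d)//B3LYP-D3(BJ)/def2-SVP in the gas phase. Beside it on the board goes a reaction energy of -10.3 kcal/mol in electronic energy between the separate, relaxed molecules of the two sides at B3LYP-D3(BJ)/6-31G(d)//B3LYP-D3(BJ)/def2-SVP in the gas phase. Set against B3LYP-D3(BJ)/def2-SVP, B3LYP-D3(BJ)/6-31G(d)//B3LYP-D3(BJ)/def2-SVP moves the barrier, counted from the separated molecules, by 0.8 kcal/mol, which counts as about the same, both in electronic energy in the gas phase.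

The next basis set brings a barrier of 16.5 kcal/mol in electronic energy above the separated molecules at B3LYP-D3(BJ)/def2-TZVP//B3LYP-D3(BJ)/def2-SVP in the gas phase. Its companion on the board is a reaction energy of -4.6 kcal/mol in electronic energy between the separate, relaxed molecules of the two sides at B3LYP-D3(BJ)/def2-TZVP//B3LYP-D3(BJ)/def2-SVP in the gas phase. Set against B3LYP-D3(BJ)/def2-SVP, B3LYP-D3(BJ)/def2-TZVP//B3LYP-D3(BJ)/def2-SVP raises the barrier, counted from the separated molecules, by 2.7 kcal/mol, both in electronic energy in the gas phase.

Two levels with another functional each remain, and we take them in turn. One of them returns a barrier of 18.0 kcal/mol in electronic energy above the separated molecules at M06-2X/def2-TZVP//B3LYP-D3(BJ)/def2-SVP in the gas phase. For the two ends of the step it has a reaction energy of -5.3 kcal/mol in electronic energy between the separate, relaxed molecules of the two sides at M06-2X/def2-TZVP//B3LYP-D3(BJ)/def2-SVP in the gas phase. Set against B3LYP-D3(BJ)/def2-SVP, M06-2X/def2-TZVP//B3LYP-D3(BJ)/def2-SVP raises the barrier, counted from the separated molecules, by 4.2 kcal/mol, both in electronic energy in the gas phase.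

The last of the levels has a barrier of 16.8 kcal/mol in electronic energy above the separated molecules at ωB97X-D/6-311+G(d,p)//B3LYP-D3(BJ)/def2-SVP in the gas phase. Its entry for the ends of the step is a reaction energy of -11.7 kcal/mol in electronic energy between the separate, relaxed molecules of the two sides at ωB97X-D/6-311+G(d,p)//B3LYP-D3(BJ)/def2-SVP in the gas phase. Set against B3LYP-D3(BJ)/def2-SVP, ωB97X-D/6-311+G(d,p)//B3LYP-D3(BJ)/def2-SVP raises the barrier, counted from the separated molecules, by 3.0 kcal/mol, both in electronic energy in the gas phase.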